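`CC(=O)c1ccc([C:10]2=[C:1](Cl)[C:6](=[O:3])[C:9](=[O:7])[O:4]2)cc1>>CC(=O)c1ccc([C:10]([C:1](Cl)=[C:6]=[O:3])=[O:4])cc1.[C-:9]#[O+:7]`

`CC(=O)N(C)[C:10]1=[C:1](Cl)[C:6](=[O:3])[C:9](=[O:7])[O:4]1>>CC(=O)N(C)[C:10]([C:1](Cl)=[C:6]=[O:3])=[O:4].[C-:9]#[O+:7]`

Each of the two reactions drawn here, read from left to right, is a loss of carbon monoxide from a furan-2,3-dione to an alpha-oxoketene.

The same five-membered ring reacts in both: the atoms C10, C1, C6, C9 and O4, with O4 as the ring oxygen between C9 and C10. A carbon-carbon double bond joins C1 and C10, C1 carries a chlorine atom, and C6 and C9 are neighbouring carbonyl carbons bearing O3 and O7. In the 4-acetylphenyl member and the acetyl(methyl)amino member alike, two bonds break, O4-C9 and C9-C6, and no new bond forms between atoms that were apart. The ring opens and C9 departs with O7 as carbon monoxide, drawn with a triple bond between these two atoms and a formal charge on each. In the remaining chain, O4-C10 rises to a double bond, C1-C10 drops to a single bond, and C6-C1 rises to a double bond. The organic product thus has a carbonyl group at C10, joined to C1, which still bears its chlorine atom and forms a ketene unit with C6 and O3. The one group that differs sits on C10, an atom directly bonded to O4, which is one end of the breaking O4-C9 bond. In the 4-acetylphenyl member, C10 carries a benzene ring with an acetyl group on the carbon across the ring from C10. In the acetyl(methyl)amino member, C10 carries a nitrogen atom bearing a methyl group and an acetyl group.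

A barrier means, for both members, the height above the reactant at its lowest located minimum; one set of geometries, from B3LYP-D3(BJ)/def2-SVP, serves both levels; a gap is called only where it is larger than 1.0 kcal/mol; electronic energy and the gas phase hold for every barrier here.

At B3LYP-D3(BJ)/def2-SVP, the 4-acetylphenyl member has a barrier of 35.0 kcal/mol and the acetyl(methyl)amino member one of 28.3 kcal/mol: the acetyl(methyl)amino member has the lower one, by 6.7 kcal/mol.

The 4-acetylphenyl member's barrier stands at 31.3 kcal/mol and the acetyl(methyl)amino member's at 24.9 kcal/mol at B3LYP-D3(BJ)/def2-TZVP: the acetyl(methyl)amino member has the lower one, by 6.4 kcal/mol.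

Going from B3LYP-D3(BJ)/def2-SVP to B3LYP-D3(BJ)/def2-TZVP, the barrier of the 4-acetylphenyl member moves by -3.7 kcal/mol, that of the acetyl(methyl)amino member by -3.4 kcal/mol: the gap (the acetyl(methyl)amino member's barrier less the 4-acetylphenyl member's) goes from -6.7 kcal/mol to -6.4 kcal/mol and so moves by 0.3 kcal/mol.

Among 345 counted pairs that 238 reactions of the class form, by size, the median move is 3.4 kcal/mol for a barrier and 0.2 kcal/mol for a gap, and eight gaps of ten move by 0.7 kcal/mol or less; 196 of the pairs have a gap that is called at B3LYP-D3(BJ)/def2-SVP: at B3LYP-D3(BJ)/def2-TZVP the order is kept in 179 of these, turned round in none and too close to call in 17; this pair is among those counted.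

Where a further pair of the class comes in, what the gap is at B3LYP-D3(BJ)/def2-SVP serves as the estimate at B3LYP-D3(BJ)/def2-TZVP, and 0.7 kcal/mol is what eight of ten keep within; a barrier by itself moves by 3.4 kcal/mol in the median, at least twice as far as a gap (0.2 kcal/mol); these numbers are on the change of level alone, not on how true either level is.

For this pair the gap's move is 0.3 kcal/mol: within the 0.7 kcal/mol of eight in ten; the acetyl(methyl)amino member has the lower barrier at B3LYP-D3(BJ)/def2-SVP and at B3LYP-D3(BJ)/def2-TZVP alike: the order holds.

How often such an estimate holds was counted on some computed cases of the class; for further cases it may hold less often.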